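`C[C:3](=[O:7])[C:10](C1CCCC1)=[C:1]=[O:9].C[C:5]#[CH:6]`

The bonds to make are O7-C6 and C1-C5, and the labelled reaction shows where they lie: `C[C:3](=[O:7])[C:10](C1CCCC1)=[C:1]=[O:9].C[C:5]#[CH:6]>>C[c:3]1[o:7][cH:6][c:5](C)[c:1](=[O:9])[c:10]1C1CCCC1`. The step drawn here, read from left to right, is a [4+2] cycloaddition of an alpha-oxoketene with an alkyne to a 4H-pyran-4-one.

The ketene `C[C:3](=[O:7])[C:10](=[C:1]=[O:9])C1CCCC1` has its carbon C1 doubly bonded to both O9 and C10. C10 carries two substituents: a cyclopentyl group, which is a five-membered carbon ring, and an acetyl group. In that acetyl group, C3 bears a methyl group and is doubly bonded to O7. Reading along O7, C3, C10 and C1 gives a chain of four atoms, with a double bond at each end and the single bond C3-C10 in the middle. The partner `[CH:6]#[C:5]C` is propyne: C5 bears a methyl group, C6 bears a hydrogen, and a triple bond joins the two carbons.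

No atom leaves either molecule, and no bond breaks as drawn. Two bonds form, and they tie the ends of the chain to the two alkyne carbons. At the oxygen end, O7 gets its new bond to the hydrogen-bearing C6. At the ketene end, C1 gets its new bond to the methyl-bearing C5. Within the chain, O7-C3 drops to a single bond, C10-C1 drops to a single bond, and C3-C10 rises to a double bond. In the alkyne part, C6-C5 goes from a triple bond to a double bond.

What is new in the product `C[c:3]1[o:7][cH:6][c:5](C)[c:1](=[O:9])[c:10]1C1CCCC1` is a six-membered ring with O7 as its one ring oxygen. C1 is now a ring carbonyl carbon bearing O9, C3 and C5 each bear a methyl group, C10 bears the cyclopentyl group, and C6 bears its hydrogen.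

Counted from the separated molecules; in this class two molecules meet at the saddle point; all at B3LYP-D3(BJ)/def2-SVP in the gas phase, the geometries and harmonic frequencies too. Zero-point energy is what a molecule's vibrations keep at absolute zero; a barrier takes in its change from starting point to saddle point. The barrier goes from 20.1 kcal/mol in electronic energy to 21.2 kcal/mol with zero-point energy: by +1.1 kcal/mol. Over 239 counted reactions of the class: a median of +1.0 kcal/mol, +0.7 kcal/mol to +1.3 kcal/mol for four in five. For a further reaction of the class: its electronic barrier plus 1.0 kcal/mol, margin 0.3 kcal/mol: enough in at least four of five counted reactions. Here: 20.1 kcal/mol plus 1.0 kcal/mol makes 21.1 kcal/mol, against 21.2 kcal/mol computed: 0.1 kcal/mol apart, inside the margin.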